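An ethyl group and a methyl group sit on one end of the carbon-carbon double bond in each reactant, and a doubly bonded oxygen atom sits on the other end: `CC[C:8](C)=[C:2]=O.CC[C:9](C)=[C:4]=O>>CC[C@@:8]1(C)[C:2](=O)[C@@:9](C)(CC)[C:4]1=O`. As drawn, from left to right, this step is a [2+2] cycloaddition of two ketenes to a cyclobutane-1,3-dione. The two reactants are one compound under two sets of labels. C8 and C9 are the carbons that bear the alkyl groups, while C2 and C4 are the carbonyl carbons, each with two neighbours, one carbon and one oxygen. Two bonds form, C8-C4 and C2-C9, and each joins the alkyl-bearing carbon of one molecule to the carbonyl carbon of the other. C8-C2 drops to a single bond, and C9-C4 drops to a single bond. The product ring has four members and runs C8, C2, C9, C4, with carbonyl carbons and alkyl-bearing carbons alternating. C8 and C9 each have four carbon neighbours in the product: two ring carbons, one ethyl carbon and one methyl carbon. The product is drawn with a defined configuration at C8 and at C9. The zero of every barrier is the separated molecules; barriers are told in electronic energy, at B3LYP-D3(BJ)/def2-SVP; the geometries are those optimised in the gas phase, and a solvent model enters by single-point energies on them. This step has a barrier of 14.5 kcal/mol in the gas phase and one of 11.8 kcal/mol in a conductor-like polarizable continuum model of toluene: a change of -2.7 kcal/mol. Among the steps counted for the class, 51 in all, this change of medium moves the barrier by -2.5 kcal/mol in the median; -3.5 kcal/mol to -1.7 kcal/mol covers eight of ten steps; this step, itself counted, lies within that span. For a further step that belongs to this class, take 2.5 kcal/mol off its barrier in the gas phase to estimate the one in the conductor-like model of toluene; the margin that goes with the estimate is 1.0 kcal/mol, the farthest that the span runs from its median; no error of a continuum model is in that margin, only the spread of the shift. With this step's own numbers the rule reads 14.5 kcal/mol less 2.5 kcal/mol, or 12.0 kcal/mol; the barrier computed in the conductor-like model of toluene is 11.8 kcal/mol, so that 0.2 kcal/mol lies between the two, inside the margin; with nothing taken off the gap would be 2.7 kcal/mol.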